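In `[N-:6]=[N+:9]=[O:2].C/[CH:5]=[CH:7]\CC#N>>C[C@@H:5]1[N:6]=[N:9][O:2][C@@H:7]1CC#N`, the alkene carbon C5 carries a methyl group and the alkene carbon C7 a methylene that bears the cyano group, the two substituents standing cis across the double bond. As drawn, from left to right, this step is a 1,3-dipolar cycloaddition of nitrous oxide to an alkene. Nitrous oxide, `[N-:6]=[N+:9]=[O:2]`, is a chain of three atoms, drawn with a negative formal charge on the terminal N6 and a positive one on the central N9. Two bonds form: O2-C7 joins the oxygen end of that chain to the carbon with the cyano-bearing methylene, and N6-C5 joins its terminal nitrogen to the carbon with the methyl group. O2-N9 and C7-C5 each drop to a single bond. The product, `C[C@@H:5]1[N:6]=[N:9][O:2][C@@H:7]1CC#N`, is a neutral five-membered ring of O2, N9, N6, C5 and C7, with C5 and C7 as stereocentres. No structure was relaxed in a solvent model: each such model acts on the gas-phase geometries as they are; barriers are heights above the separated molecules; the level is B3LYP-D3(BJ)/def2-SVP throughout, and the kind of energy is electronic. This step has a barrier of 23.9 kcal/mol in a conductor-like polarizable continuum model of acetonitrile and one of 22.5 kcal/mol in the SMD (solvation model based on density) continuum model of acetonitrile, a shift of -1.4 kcal/mol with the change of model. Looking at all 284 counted steps of this class, this change of model moves the barrier by -1.5 kcal/mol in the median; -1.9 kcal/mol to -1.2 kcal/mol covers eight of ten steps; this step belongs to those counted and lies within that span. Where a further step of this class comes in, to get the barrier in the SMD model of acetonitrile, take 1.5 kcal/mol off the one in the conductor-like model of acetonitrile; the margin that goes with the estimate is 0.4 kcal/mol (so far does the span reach from its median); the margin tells how well the one model's barrier can stand in for the other's, nothing on either model's accuracy. This step's barrier by the rule is 23.9 kcal/mol less 1.5 kcal/mol, which is 22.4 kcal/mol; in the SMD model of acetonitrile the calculation finds 22.5 kcal/mol; the gap, 0.1 kcal/mol, lies inside the margin; the barrier in the conductor-like model of acetonitrile, left as it is, lies 1.4 kcal/mol from the value computed in the SMD model of acetonitrile.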